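`c1csc([C:1]#[N+:8][O-:6])c1.[CH2:2]=[S:3]`

Start with the ring of five atoms in which the bonds change: C1, N8, O6, C2 and S3. Here is the reaction as drawn: `c1csc([C:1]#[N+:8][O-:6])c1.[CH2:2]=[S:3]>>c1csc([C:1]2=[N:8][O:6][CH2:2][S:3]2)c1`.

As drawn, from left to right, this step is a 1,3-dipolar cycloaddition of a nitrile oxide to a thiocarbonyl group.

Now read the structures with me. On the left you have a thiophene ring carrying C1, and C1 is joined to N8 by a triple bond. N8 bears a formal positive charge, and O6, bonded to N8, bears a formal negative one. The partner is a methylene end, C2, doubly bonded to S3. On the right, count around the new ring with me: C1 is bonded to N8, N8 to O6, O6 to C2, C2 to S3, and S3 back to C1. Two bonds form, C1-S3 and O6-C2, one at each end of the chain C1, N8, O6. S3-C2 drops to a single bond. C1-N8 is drawn double in the product, and the formal charges on N8 and O6 are gone. From here on, keep your eye on C1-S3 and O6-C2.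

You have the atoms in front of you now, so let us take the path from the reactant end. For everything that comes, the setting, unless another is named: electronic energy, B3LYP-D3(BJ)/def2-SVP, the gas phase, with a barrier measured from the complex of the two partners. Alongside that, charges are IAO charges and bond orders are Wiberg bond orders in the IAO basis.

Look at C1 and S3, and at O6 and C2: once 2% of the stretch of the path in which the bonds change lies behind, the electronic energy at B3LYP-D3(BJ)/def2-SVP in the gas phase has come to 2.0 kcal/mol above the complex of the two partners; C1-S3 measures 2.84 Å (bond order 0.06), O6-C2 measures 2.61 Å (0.08).

Where does the transition state lie? The transition state lies at 36% of the stretch of the path in which the bonds change.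

How high does it stand? The calculation arrives at a barrier that comes to 5.1 kcal/mol in electronic energy above the complex of the two partners at B3LYP-D3(BJ)/def2-SVP in the gas phase. Right beside it you can set a barrier that comes to 6.1 kcal/mol in electronic energy above the complex of the two partners at ωB97M-V/def2-TZVP//B3LYP-D3(BJ)/def2-SVP in the gas phase.

How far have the forming bonds come at that saddle point? Early or late is judged here by the bond orders: on average the two forming bonds have come 24% of their way at the transition state (early under 40%, late over 60%), which makes it early; the place on the way, in per cent of the stretch, is a second measure.

And which of the two, O6-C2 or C1-S3, has come further there? At the transition state, O6-C2 and C1-S3 are about equally far along.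

Now the question you have been waiting for: do the two bonds change together or one after the other? Along the path C1-S3 and O6-C2 change together. Over the whole path, the path runs in one stage.

Now look at C1-S3 and O6-C2 once more: once 99% of the stretch of the path in which the bonds change lies behind, the electronic energy at B3LYP-D3(BJ)/def2-SVP in the gas phase has come to 30.0 kcal/mol below the complex of the two partners; C1-S3 measures 1.90 Å (bond order 0.95), O6-C2 measures 1.45 Å (0.93).

From the point at 99% of that stretch the energy has 6.5 kcal/mol yet to fall to the minimum at the product end of the path.

The step comes out with a reaction energy of -36.5 kcal/mol in electronic energy between the minima at the two ends of the path at B3LYP-D3(BJ)/def2-SVP in the gas phase. For steps of this kind the more reliable ωB97M-V/def2-TZVP puts the reaction energy about 10 kcal/mol lower than B3LYP-D3(BJ)/def2-SVP does, which would make it about -46 kcal/mol for this step.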